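`C[C:2]1=[C:8](O)[NH:5][CH2:3][CH2:6]O1`

The bonds to be made and broken, C6-C2 and C6-C3, stand in the labelled reaction `C[C:2]1=[C:8](O)[NH:5][CH2:3][CH2:6]O1>>C[C@:2]1(/[C:8](O)=[NH+:5]\[CH2-:3])O[CH2:6]1`. The steps of one class all share one pattern of changing bonds between the same elements; in this step a carbon-carbon bond forms, a carbon-carbon bond breaks, a carbon-nitrogen single bond becomes a double bond and a carbon-carbon double bond becomes a single bond; the members are steps that start from one molecule, taken from a public data set and computed anew. The class takes in which changing bonds share an atom and leaves out all else in a structure; in size the members go up to 9 non-hydrogen atoms. The reactant `C[C:2]1=[C:8](O)[NH:5][CH2:3][CH2:6]O1` is a neutral six-membered ring of four carbons, one nitrogen and one oxygen, with the atoms C2, C8, N5, C3, C6 and the ring oxygen in that sequence. A carbon-carbon double bond joins C2 and C8. C2 carries a methyl group and the ring oxygen, and C8 carries a hydroxyl group and N5. N5 bears one hydrogen and is bonded to C3. C3 and C6 are methylene carbons bonded to each other, and C6 is also bonded to the ring oxygen. In the step, C6-C3 breaks and the six-membered ring opens. C6-C2 forms, and C8-C2 drops to a single bond. The product `[CH2-:3]/[NH+:5]=[C:8](/O)[C@:2]1(C)[CH2:6]O1` has a new three-membered ring of C2, C6 and the oxygen. C2 is a drawn stereocentre that bears the methyl group and C8. C8 bears the hydroxyl group and a double bond to N5, which has one hydrogen and a positive formal charge. C3 is a terminal methylene on N5 with a negative formal charge.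

The two barriers are taken from the minimum at the reactant end of the path; one level serves throughout, B3LYP-D3(BJ)/def2-SVP, for geometries and harmonic frequencies too; free energies are for an ideal gas at 1 atm, 298.15 K; in this class one molecule passes through the saddle point. To reach a free energy of activation the electronic barrier is corrected for zero-point energy, for thermal enthalpy and, through minus the temperature times its change, for entropy. In free energy the barrier of this step reads 82.4 kcal/mol, in electronic energy 86.0 kcal/mol: they differ by the correction, -3.6 kcal/mol. One molecule keeps its translation and nearly all its rotation: the entropy term alone comes to -0.3 kcal/mol. 36 steps of the class are counted: their median correction is -2.3 kcal/mol, and four of five run from -3.8 kcal/mol to -0.8 kcal/mol; this step's correction lies inside that range. On a further step of the class take 2.3 kcal/mol off the electronic barrier and keep a margin of 1.5 kcal/mol: that held in at least four of five counted steps. Checked on this step itself: 83.7 kcal/mol from the rule, 82.4 kcal/mol from the calculation, a distance of 1.3 kcal/mol, inside the margin.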